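`C1=N[C@H:3]2[CH2:8][C@H:4]2[CH2:5]O1`

Nitrogen sits on C3 and oxygen sits on C5 in the reactant of `C1=N[C@H:3]2[CH2:8][C@H:4]2[CH2:5]O1>>C1=N[CH:3]=[CH:8][CH:4]=[CH:5]O1.[H][H]`. A class here gathers steps in which the same bonds change; in this step a hydrogen-hydrogen bond forms, a carbon-carbon bond breaks, two carbon-hydrogen bonds break and two carbon-carbon single bonds become double bonds; its fellow members are steps that start from one molecule, from two public data sets, recomputed here. The sorting looks at the changing bonds and at which of them share an atom, at nothing beyond in the molecule; the members hold up to 8 non-hydrogen atoms.

What is the reactant? It is a fused bicycle. C3, C8 and C4 make up a cyclopropane, with C8 as the methylene carbon between C3 and C4. The six-membered ring runs from C3 through nitrogen, the imine carbon and oxygen to C5, and on to C4. C5 is a second methylene carbon, and C3 and C4 each bear one hydrogen.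

Which bonds break? Three of them do: C4-C3, the edge shared by both rings; C8-H8, on the cyclopropane methylene carbon; and C5-H5, on the methylene carbon next to oxygen.

Which bonds are made? H8-H5 forms, and the two hydrogens leave as molecular hydrogen. C8-C3 rises to a double bond, and C4-C5 rises to a double bond.

Which atoms react at the saddle point? There, H5, H8, C8, C3, C4 and C5 form a ring of six atoms.

What is new in the organic product? It has one seven-membered ring holding nitrogen and oxygen, and C3, C8, C4 and C5 each now bear one hydrogen.

In this class one molecule passes through the saddle point; level, geometries and harmonic frequencies: B3LYP-D3(BJ)/def2-SVP, gas phase; both barriers count from the minimum at the reactant end of the path. Zero-point energy is what a molecule's vibrations keep at absolute zero; a barrier takes in its change from starting point to saddle point. For this step the calculation gives 97.2 kcal/mol in electronic energy and 90.3 kcal/mol with zero-point energy: its correction is -6.9 kcal/mol. Over 32 counted steps of the class: a median correction of -7.0 kcal/mol, -7.8 kcal/mol to -5.8 kcal/mol for four in five; this step's correction lies inside that range. The rule to carry over: electronic barrier less 7.0 kcal/mol gives the barrier with zero-point energy, within 1.2 kcal/mol for at least four in five counted steps. Checked on this step itself: 90.2 kcal/mol from the rule, 90.3 kcal/mol from the calculation, a distance of 0.1 kcal/mol, inside the margin. For steps of this kind the more reliable ωB97M-V/def2-TZVP puts the electronic barrier about 8 kcal/mol higher than B3LYP-D3(BJ)/def2-SVP does, which would make it about 105 kcal/mol for this step.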